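The forecaster's first thought on seeing the two structures was that each should have a nucleophilic end at its alkylidene carbon and an electrophilic end at its central carbon. As drawn, from left to right, this step is a [2+2] cycloaddition of two ketenes to a 4-alkylidene beta-lactone (the diketene type). Partner A is `CCC=[C:3]=[O:4]`, which bears C3 and O4, and partner B is `CC[C:1](C)=[C:8]=O`, which bears C1 and C8.

Before anything is granted, the structures have to be read. Partner B carries a methyl group and an ethyl group on C1, and C8 is its central carbon. Partner A carries one ethyl group on the carbon joined to C3, and O4 is its oxygen. The drawn product holds a four-membered ring. C1-C3 and C8-O4 are the new bonds. C1-C8 drops to a single bond. C3-O4 drops to a single bond. In the drawn product C8 keeps its own oxygen as a carbonyl group, and C3 keeps a double bond to the carbon that bears the ethyl group.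

What can be said from this alone? The forecaster reasoned that the two alkyl groups on C1 should make it the more electron-rich carbon of the pair and the one that attacks. It reasoned that partner A should offer the more electrophilic central carbon at C3. The forecaster expected C1-C3 to develop first and to be the bond that decides the barrier. It reasoned that C8-O4 would trail because the oxygen should become a good donor only once negative charge had built up on partner A. The forecaster therefore expected C1-C3 to be far along at the transition state and C8-O4 to be still open.

The height of the barrier needed a separate argument. The forecaster reasoned that the extra alkyl groups should help the electronic barrier by making C1 a stronger nucleophile. It argued that bringing two molecules together should still cost heavily in free energy. The forecaster concluded that these effects would balance at one definite figure for the barrier. It concluded that a transition state with one bond partly formed and the other mostly unformed would be central.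

Each of these claims needs its own test, and the first thing to establish is that a true saddle point exists. The optimised structure has a single imaginary frequency of 267i cm-1.

How long is the carbon-carbon contact at that point? The saddle point shows a C1-C3 distance of 1.68 Å at the transition state. The forecast of 2.05 Å for C1-C3 is 0.37 Å longer than the calculated value. For scale, the same contact comes to a C1-C3 distance of 1.52 Å at the product end of the path.

And the carbon-oxygen contact? The structure has a C8-O4 distance of 2.44 Å at the transition state. The forecast of 2.45 Å for C8-O4 is 0.01 Å longer than the calculated value and counts as a hit. Its counterpart in the ring is a C8-O4 distance of 1.39 Å at the product end of the path.

Distances alone leave open how much bonding is present, so a second measure has to be brought in. By bond order is meant the Wiberg bond order in the IAO basis, by charge the IAO charge, at B3LYP-D3(BJ)/def2-SVP. The new bonds come in with C1-C3 with a bond order of 0.68 at the transition state and C8-O4 with a bond order of 0.12. The two drawn double bonds stand at C1-C8 with a bond order of 1.17 and C3-O4 with a bond order of 1.44. Set against the whole change, C1-C3 stands at 70% of its change in bond order, and C8-O4 stands at 12% of its change in bond order. The two forming bonds have made 41% of their change in bond order on average. The blind forecast that the transition state would be central holds: this is a central transition state.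

Which motion carries the molecules over the saddle point? Of the stretching of the two forming bonds in the imaginary mode, C1-C3 makes up 29%, and of the stretching of the two forming bonds in the imaginary mode, C8-O4 makes up 71%. Is there any halt on the way? Along the path the bonds change in one stage, and along the path C1-C3 changes before C8-O4.

Which way does charge move between the two molecules? Partner A has taken up 0.48 e of charge at the transition state, and partner B has given up 0.48 e of charge at the transition state.

What remains to be asked is the energy, and its terms have to be fixed before any figure can mean anything. Unless something else is named, an energy here is a free energy (low modes after Grimme, 1 atm) at ωB97M-V/def2-TZVP on geometries from B3LYP-D3(BJ)/def2-SVP in the gas phase, and a barrier is counted from the separated molecules. How do the two ends of the step compare? The step carries a -17.2 kcal/mol reaction energy in free energy (low modes after Grimme, 1 atm) between the separate, relaxed molecules of the two sides at ωB97M-V/def2-TZVP//B3LYP-D3(BJ)/def2-SVP in the gas phase.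

How high is the climb, and how much does that answer depend on the method chosen? Keeping the structures of the saddle point and of the minima on both sides as B3LYP-D3(BJ)/def2-SVP gave them, the barrier in free energy (low modes after Grimme, 1 atm) above the separated molecules in the gas phase is 30.6 kcal/mol at B3LYP-D3(BJ)/def2-SVP, 29.6 kcal/mol at B3LYP-D3(BJ)/6-31G(d), 32.1 kcal/mol at ωB97X-D/6-311+G(d,p), 31.5 kcal/mol at ωB97X-D/def2-SVP and 31.6 kcal/mol at ωB97M-V/def2-TZVP. The blind forecast of 30.0 kcal/mol for the barrier in free energy (low modes after Grimme, 1 atm) above the separated molecules at ωB97M-V/def2-TZVP//B3LYP-D3(BJ)/def2-SVP in the gas phase lies 1.6 kcal/mol under the calculated value and counts as a hit.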